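Student: How do I work out what the saddle point of this four-atom swap looks like, and how high it stands?

Here is the problem as it is set. Consider the rearrangement `C[N:7](C)[NH:2][C@@H:8](C)[OH:4]>>C[N:7](C)[C@@H:8](C)[NH:2][OH:4]`, in which one molecule gives one molecule. On the convention: barriers are counted from the reactant as the data set optimised it on its own; unless something else is named they are given in electronic energy, in the gas phase, at B3LYP-D3/TZVP. The RGD1 data set reports no path followed from this saddle point at a DFT level; it assigned the saddle point to this reaction with a trained classifier; the energies, at B3LYP-D3/TZVP, are the set's own, and the bond orders and charges are ours, at B3LYP-D3(BJ)/def2-SVP on the set's geometries. Wanted are the barrier and the lengths of the four changing bonds at the transition state.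

Let us read the structures. In the reactant `C[C@@H:8]([OH:4])[NH:2][N:7](C)C`, the carbon C8 carries a methyl group, a hydrogen, the hydroxyl oxygen O4 and the nitrogen N2. N2 in turn carries a hydrogen and the dimethylamino nitrogen N7. In the product `C[C@@H:8]([NH:2][OH:4])[N:7](C)C`, the two groups have changed places: N7 sits on C8 and O4 sits on N2, while C8 and N2 are bonded on both sides. So four bonds change. C8-N7 forms and N2-O4 forms. C8-O4 breaks and N7-N2 breaks. The four reacting atoms C8, N7, N2 and O4 make up a ring of four atoms at the transition state.

What would one say without a computer? The forecaster reasoned that two single bonds shifting in opposite directions through a ring of four atoms would overlap poorly and would therefore be costly. It reasoned that the two sides should be close in stability, so that no pull from the product would help. The forecaster thought the lone pair on N7 would assist the new bond to C8, and it thought the methyl group on C8 would steady any positive charge arising there. It also expected repulsion between the lone pairs of O4 and N2. From these points the forecaster concluded that the barrier should stand above those of common polar steps. For the geometry the forecaster pictured C8 in the middle of its exchange, with the new bond to N7 expected to be long and the old bond to O4 expected to be stretched without being severed.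

Now the height. The calculation gives a barrier of 85.9 kcal/mol in electronic energy at B3LYP-D3/TZVP in the gas phase (above the reactant as the data set optimised it on its own). On the barrier: the blind forecast of 55.0 kcal/mol for the barrier in electronic energy at B3LYP-D3/TZVP in the gas phase (above the reactant as the data set optimised it on its own) lies 30.9 kcal/mol under the calculated value. Between the two sides the calculation gives a 16.7 kcal/mol reaction energy in electronic energy at B3LYP-D3/TZVP in the gas phase (between the molecules of the two sides, each as the data set optimised it on its own). At this level the calculation puts the two sides further apart in energy than the forecaster guessed, with the product the higher. For the way back it gives a reverse barrier of 69.2 kcal/mol in electronic energy at B3LYP-D3/TZVP in the gas phase (above the product as the data set optimised it on its own).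

Next the geometry around C8. The calculation gives C8-N7 measuring 1.63 Å at the transition state and C8-O4 measuring 2.21 Å. On the forming bond at carbon: the forecast of 1.95 Å for C8-N7 is 0.32 Å longer than the calculated value. On the breaking bond at carbon: the forecast of 1.85 Å for C8-O4 is 0.36 Å shorter than the calculated value. The other two sides of the ring are N2-O4 measuring 2.24 Å and N7-N2 measuring 1.66 Å.

How far has each bond changed? A word on the measure: charges are IAO charges and bond orders are Wiberg bond orders in the IAO basis, at B3LYP-D3(BJ)/def2-SVP on the data set's geometries. At carbon, C8-O4 has made 84% of its change in bond order at the transition state, and C8-N7 has made 68% of its change in bond order. At N2, N7-N2 has made 30% of its change in bond order, and N2-O4 has made 19% of its change in bond order. Over the whole ring, the four forming and breaking bonds have made 50% of their change in bond order on average, and the saddle point is central. Where does the charge sit? The calculation puts -0.88 e on O4 at the transition state and 0.18 e on C8.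

In short: a barrier of 85.9 kcal/mol in electronic energy at B3LYP-D3/TZVP in the gas phase (above the reactant as the data set optimised it on its own); C8-N7 at 1.63 Å and N2-O4 at 2.24 Å and C8-O4 at 2.21 Å and N7-N2 at 1.66 Å at the transition state.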